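Let us begin with the ring of six atoms in which the bonds change, and put the reaction as drawn on the board: `Br[C:4]([CH:2]=[CH2:6])=[CH2:3].CCC(=O)[C:9](C)=[CH2:7]>>CCC(=O)[C@@:9]1(C)[CH2:3][C:4](Br)=[CH:2][CH2:6][CH2:7]1`. The step drawn here, read from left to right, is a Diels-Alder reaction. Walking round the ring, we pass C3, C4, C2, C6, C7 and C9. The bromine is on C4, and C9 carries a methyl group and the propanoyl group. Two bonds form: C6-C7 and C3-C9. C2-C4 rises to a double bond. C6-C2 drops to a single bond, C4-C3 drops to a single bond, and C7-C9 drops to a single bond.

What does it cost to reach the saddle point of this step? And when we say "the barrier", which number do we mean? One saddle point carries several numbers, so how far apart do they lie, and what changes from one to the next?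

Before we write anything on the board, we fix the convention: unless something else is named, barriers are counted from the separated molecules and given in electronic energy, in the gas phase, at ωB97M-V/def2-TZVP//B3LYP-D3(BJ)/def2-SVP. For this saddle point, the calculation gives a barrier of 18.3 kcal/mol above the separated molecules, in electronic energy at ωB97M-V/def2-TZVP//B3LYP-D3(BJ)/def2-SVP in the gas phase.

Now we go through the kinds of energy, one term at a time, and leave the structures as they are. Zero-point energy is the vibrational energy that a molecule keeps even at absolute zero. With that term included, we write down a barrier of 20.0 kcal/mol above the separated molecules, in electronic energy with zero-point energy at ωB97M-V/def2-TZVP//B3LYP-D3(BJ)/def2-SVP in the gas phase. Next on the board comes a barrier of 19.2 kcal/mol above the separated molecules, in enthalpy at ωB97M-V/def2-TZVP//B3LYP-D3(BJ)/def2-SVP in the gas phase. Then we reach free energy, and the entry is a barrier of 33.8 kcal/mol above the separated molecules, in free energy (harmonic, 1 atm) at ωB97M-V/def2-TZVP//B3LYP-D3(BJ)/def2-SVP in the gas phase. Treating the low modes differently, we have a barrier of 34.3 kcal/mol above the separated molecules, in free energy (low modes after Grimme, 1 atm) at ωB97M-V/def2-TZVP//B3LYP-D3(BJ)/def2-SVP in the gas phase. What happens when we change the standard state? For the harmonic treatment, we get a barrier of 31.9 kcal/mol above the separated molecules, in free energy (harmonic, 1 M) at ωB97M-V/def2-TZVP//B3LYP-D3(BJ)/def2-SVP in the gas phase. For the other treatment of the low modes, we get a barrier of 32.4 kcal/mol above the separated molecules, in free energy (low modes after Grimme, 1 M) at ωB97M-V/def2-TZVP//B3LYP-D3(BJ)/def2-SVP in the gas phase.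

Let us clear that column and start another one. We keep the same geometries and ask only what other levels of theory give for the bare electronic energy. On the geometries optimised at B3LYP-D3(BJ)/def2-SVP, the saddle point's and those of the minima on both sides, the barrier in electronic energy above the separated molecules in the gas phase comes to 10.9 kcal/mol at B3LYP-D3(BJ)/def2-SVP, 22.8 kcal/mol at B3LYP/6-31G(d), 12.8 kcal/mol at PBE0-D3(BJ)/def2-TZVP, 18.9 kcal/mol at ωB97X-D/def2-TZVP and 18.3 kcal/mol at ωB97M-V/def2-TZVP. Now we take each level against the one that supplied the geometries. In the first comparison, going from B3LYP-D3(BJ)/def2-SVP to B3LYP/6-31G(d)//B3LYP-D3(BJ)/def2-SVP, in electronic energy in the gas phase, raises the barrier, counted from the separated molecules, by 11.9 kcal/mol. In the second, going from B3LYP-D3(BJ)/def2-SVP to PBE0-D3(BJ)/def2-TZVP//B3LYP-D3(BJ)/def2-SVP, in electronic energy in the gas phase, raises the barrier, counted from the separated molecules, by 1.9 kcal/mol. In the third, going from B3LYP-D3(BJ)/def2-SVP to ωB97X-D/def2-TZVP//B3LYP-D3(BJ)/def2-SVP, in electronic energy in the gas phase, raises the barrier, counted from the separated molecules, by 8.0 kcal/mol.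

Where does the step lead, once both new bonds stand in the ring? The calculation finds a reaction energy that comes to -40.7 kcal/mol between the minima at the two ends of the path, in electronic energy at B3LYP-D3(BJ)/def2-SVP in the gas phase. The final entry is a reaction energy that comes to -43.6 kcal/mol between the minima at the two ends of the path, in electronic energy at ωB97M-V/def2-TZVP//B3LYP-D3(BJ)/def2-SVP in the gas phase.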